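The bonds to be made in `C[c:2]1[cH:3][cH:4]c(=O)o[cH:9]1.CN(C)C(=O)[C:6]#[CH:8]>>CN(C)C(=O)[C:6]1=[CH:8][C@@H:4]2C(=O)O[C@H:9]1[C:2](C)=[CH:3]2` are C4-C8 and C9-C6. The step drawn here, read from left to right, is a Diels-Alder reaction of a 2-pyrone with an alkyne.

Which atoms does the ring bring? The pyrone `C[c:2]1[cH:3][cH:4]c(=O)o[cH:9]1` is a six-membered ring with one ring oxygen. Going round from the ring oxygen, it runs through C9, C2, C3 and C4 to a carbonyl carbon, which closes back onto that oxygen. C9 and C4 are the two ends of a chain of four ring carbons, drawn with the double bonds C2-C9 and C4-C3 joined by the single bond C3-C2.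

What sits on these atoms and on the alkyne? C9 carries one hydrogen and is bonded to the ring oxygen. C4 carries one hydrogen and is bonded to the carbonyl carbon. C3 carries one hydrogen, and C2 carries a methyl group. The alkyne `[CH:8]#[C:6]C(=O)N(C)C` has a terminal carbon, C8, with one hydrogen, and an inner carbon, C6, which bears the dimethylamide group.

Which ends pair up? C4-C8 joins the terminal alkyne carbon to the ring carbon next to the carbonyl carbon. C9-C6 joins the amide-bearing alkyne carbon to the ring carbon next to the ring oxygen.

What becomes of the bonds already there? No bond breaks as drawn. C4-C3 drops to a single bond, and C2-C9 drops to a single bond. C3-C2 rises to a double bond, and C8-C6 drops from triple to double.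

What is new in the product? `C[C:2]1=[CH:3][C@@H:4]2[CH:8]=[C:6](C(=O)N(C)C)[C@H:9]1OC2=O` holds a new six-membered carbon ring, C4, C3, C2, C9, C6, C8, with its double bonds at C3-C2 and C8-C6. C4 and C9 are now bridgehead carbons, each with one hydrogen, and the carbonyl carbon and the ring oxygen form a further bridge between them.

On geometries from B3LYP-D3(BJ)/def2-SVP throughout: electronic energies in the gas phase, with barriers from the separated molecules. From B3LYP-D3(BJ)/def2-SVP to ωB97M-V/def2-TZVP this step's barrier goes from 12.6 kcal/mol to 17.2 kcal/mol: by +4.6 kcal/mol. Of its class 30 steps are computed alike: for them that move has a median of +4.7 kcal/mol, and eight of ten lie between +4.1 kcal/mol and +7.1 kcal/mol: this step lies inside that span. What to allow for on a next step of this class computed alike: 2.4 kcal/mol around the barrier at B3LYP-D3(BJ)/def2-SVP with the class's median added, as in eight of ten or more of these steps. For this step the sum is 17.3 kcal/mol and the barrier at ωB97M-V/def2-TZVP 17.2 kcal/mol: 0.1 kcal/mol apart, within the allowance; with nothing added the two barriers lie 4.6 kcal/mol apart; this step is itself among the 30 steps counted.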